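What sits on the reacting atoms as drawn? The reaction is `Clc1ccc(C/[CH:5]=[O+:6]/[BH3-:4])cc1>>Clc1ccc(C[CH2:5][O:6][BH2:4])cc1`. On the left, O6 carries a positive formal charge and is bonded to B4, which carries a negative formal charge and three hydrogens, H4 among them. C5 is double-bonded to O6, bears one hydrogen and is joined to a methylene group. That methylene leads to a benzene ring with chlorine at the opposite ring position. On the right, the former H4 stands on C5, and B4 bears two hydrogens. What has to change? H4-C5 forms, B4-H4 breaks and C5-O6 drops to a single bond.

The step drawn here, read from left to right, is a hydride shift from boron to carbon in the Lewis adduct of a borane and a carbonyl compound.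

What should this cost? The forecaster reasoned that the hydrogen on B4 was hydridic and C5 strongly electrophilic. The forecaster reasoned that bending the angle at O6 would cost some energy. The forecaster judged that these two effects would set the barrier. The forecaster argued that a carbon-hydrogen bond and a strong boron-oxygen bond would replace a weak boron-hydrogen bond and a carbon-oxygen pi bond. The forecaster expected the product to lie below the adduct once the charge separation had gone.

What does a quoted barrier refer to? Here energies are given in electronic energy at ωB97M-V/def2-TZVP//B3LYP-D3(BJ)/def2-SVP in the gas phase, unless something else is named, and a barrier is counted from the reactant at its lowest located minimum. For this saddle point the calculation finds a 13.6 kcal/mol barrier in electronic energy above the reactant at its lowest located minimum at ωB97M-V/def2-TZVP//B3LYP-D3(BJ)/def2-SVP in the gas phase. The blind forecast of 12.0 kcal/mol for the barrier in electronic energy above the reactant at its lowest located minimum at ωB97M-V/def2-TZVP//B3LYP-D3(BJ)/def2-SVP in the gas phase lies 1.6 kcal/mol under the calculated value and counts as a hit.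

What if the count starts from the minimum at the reactant end of the path? From there the climb comes to a 13.6 kcal/mol barrier in electronic energy above the minimum at the reactant end of the path at ωB97M-V/def2-TZVP//B3LYP-D3(BJ)/def2-SVP in the gas phase.

What do other levels say on the same geometries? With the saddle point and the minima on both sides kept as optimised at B3LYP-D3(BJ)/def2-SVP, the barrier in electronic energy above the reactant at its lowest located minimum in the gas phase comes to 15.5 kcal/mol at B3LYP-D3(BJ)/def2-SVP, 14.5 kcal/mol at B3LYP-D3(BJ)/def2-TZVP, 14.6 kcal/mol at M06-2X/6-31G(d) and 13.6 kcal/mol at ωB97M-V/def2-TZVP. How far does each change of level move the number? In electronic energy in the gas phase, the change from B3LYP-D3(BJ)/def2-SVP to B3LYP-D3(BJ)/def2-TZVP//B3LYP-D3(BJ)/def2-SVP moves the barrier, counted from the reactant at its lowest located minimum, by 1.0 kcal/mol, which counts as about the same. Next, in electronic energy in the gas phase, the change from B3LYP-D3(BJ)/def2-SVP to M06-2X/6-31G(d)//B3LYP-D3(BJ)/def2-SVP moves the barrier, counted from the reactant at its lowest located minimum, by 0.9 kcal/mol, which counts as about the same.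

What happens once a continuum surrounds the molecule? Going from the gas phase to a conductor-like polarizable continuum model of acetonitrile at B3LYP-D3(BJ)/def2-SVP, in electronic energy, raises the barrier, counted from the reactant at its lowest located minimum, by 2.9 kcal/mol, and going from the gas phase to the SMD (solvation model based on density) continuum model of acetonitrile at B3LYP-D3(BJ)/def2-SVP, in electronic energy, raises the barrier, counted from the reactant at its lowest located minimum, by 3.3 kcal/mol. For the second solvent, going from the gas phase to a conductor-like polarizable continuum model of toluene at B3LYP-D3(BJ)/def2-SVP, in electronic energy, raises the barrier, counted from the reactant at its lowest located minimum, by 1.6 kcal/mol, and going from the gas phase to the SMD (solvation model based on density) continuum model of toluene at B3LYP-D3(BJ)/def2-SVP, in electronic energy, raises the barrier, counted from the reactant at its lowest located minimum, by 1.5 kcal/mol.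

Where does the step lead? The path ends with a reaction energy of -39.1 kcal/mol in electronic energy between the minima at the two ends of the path at ωB97M-V/def2-TZVP//B3LYP-D3(BJ)/def2-SVP in the gas phase. The geometry's own level gives a reaction energy of -38.5 kcal/mol in electronic energy between the minima at the two ends of the path at B3LYP-D3(BJ)/def2-SVP in the gas phase. The separate molecules give a reaction energy of -40.2 kcal/mol in electronic energy between the separate, relaxed molecules of the two sides at ωB97M-V/def2-TZVP//B3LYP-D3(BJ)/def2-SVP in the gas phase. The blind forecast of -33.0 kcal/mol for the reaction energy in electronic energy between the separate, relaxed molecules of the two sides at ωB97M-V/def2-TZVP//B3LYP-D3(BJ)/def2-SVP in the gas phase lies 7.2 kcal/mol over the calculated value.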